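Look at the drawing first, class, before you think about any energy: `[CH:5]#[N+:4][CH2-:1].Fc1cc(F)cc(C[C:8]#[CH:9])c1>>Fc1cc(F)cc(C[C:8]2=[CH:9][CH:5]=[N:4][CH2:1]2)c1`. What sits on the reacting atoms? C8 carries a methylene group, and that methylene leads to a ring with two fluorine atoms. C9 carries only a hydrogen. On the other partner, C5 carries a hydrogen and C1 is a methylene end with a formal negative charge, while N4, formally positive, stands between them. Which bonds have to form? C5-C9 forms, and C1-C8 forms. The product holds a new five-membered ring. The step drawn here, read from left to right, is a 1,3-dipolar cycloaddition of a nitrile ylide to an alkyne.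

So what would you guess from the structures alone? The forecaster reasoned that the carbanion end C1 would attack the alkyne with little energetic demand. It thought that a nitrile ylide would rank among the most reactive dipoles. The unactivated alkyne should still leave a real barrier. The attack of C1 on the substituted carbon C8 should add a small cost. And the energy of the whole step? The forecaster reasoned that a weak alkyne pi bond and the charge-separated ylide would be traded for two new carbon-carbon sigma bonds. The step should release energy on that trade.

Now you need numbers. Here the level is ωB97M-V/def2-TZVP//B3LYP-D3(BJ)/def2-SVP in the gas phase, energies are told in electronic energy and a barrier is measured from the separated molecules, save where something else is named. How high is the climb? The calculation finds a barrier of 8.7 kcal/mol above the separated molecules, in electronic energy at ωB97M-V/def2-TZVP//B3LYP-D3(BJ)/def2-SVP in the gas phase. The blind forecast of 8.0 kcal/mol for the barrier in electronic energy above the separated molecules at ωB97M-V/def2-TZVP//B3LYP-D3(BJ)/def2-SVP in the gas phase proved 0.7 kcal/mol too low, which counts as a hit.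

Now walk through the kinds of energy, starting from that bare value. Next comes a barrier of 9.9 kcal/mol above the separated molecules, in electronic energy with zero-point energy at ωB97M-V/def2-TZVP//B3LYP-D3(BJ)/def2-SVP in the gas phase. What is the enthalpy of activation? It is the heat taken up, at constant pressure, on the way to the transition state. The climb then comes out as a barrier of 9.4 kcal/mol above the separated molecules, in enthalpy at ωB97M-V/def2-TZVP//B3LYP-D3(BJ)/def2-SVP in the gas phase. Beyond that you reach a barrier of 21.4 kcal/mol above the separated molecules, in free energy (harmonic, 1 atm) at ωB97M-V/def2-TZVP//B3LYP-D3(BJ)/def2-SVP in the gas phase. The treatment of low modes brings a barrier of 22.2 kcal/mol above the separated molecules, in free energy (low modes after Grimme, 1 atm) at ωB97M-V/def2-TZVP//B3LYP-D3(BJ)/def2-SVP in the gas phase. A change of standard state gives a barrier of 19.6 kcal/mol above the separated molecules, in free energy (harmonic, 1 M) at ωB97M-V/def2-TZVP//B3LYP-D3(BJ)/def2-SVP in the gas phase. The same change on the other treatment gives a barrier of 20.3 kcal/mol above the separated molecules, in free energy (low modes after Grimme, 1 M) at ωB97M-V/def2-TZVP//B3LYP-D3(BJ)/def2-SVP in the gas phase.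

Now hold the geometries still. What does the level do? The barrier in electronic energy above the separated molecules in the gas phase, always with the saddle point and the minima on both sides as optimised at B3LYP-D3(BJ)/def2-SVP, comes to 6.2 kcal/mol at B3LYP-D3(BJ)/def2-SVP, 11.0 kcal/mol at B3LYP/6-31G(d), 7.8 kcal/mol at B3LYP-D3(BJ)/def2-TZVP, 6.3 kcal/mol at PBE0-D3(BJ)/def2-TZVP and 8.7 kcal/mol at ωB97M-V/def2-TZVP. Take the shifts one by one: in electronic energy in the gas phase, the change from B3LYP-D3(BJ)/def2-SVP to B3LYP-D3(BJ)/def2-TZVP//B3LYP-D3(BJ)/def2-SVP raises the barrier, counted from the separated molecules, by 1.6 kcal/mol. Next, in electronic energy in the gas phase, the change from B3LYP-D3(BJ)/def2-SVP to B3LYP/6-31G(d)//B3LYP-D3(BJ)/def2-SVP raises the barrier, counted from the separated molecules, by 4.8 kcal/mol. Finally, in electronic energy in the gas phase, the change from B3LYP-D3(BJ)/def2-SVP to PBE0-D3(BJ)/def2-TZVP//B3LYP-D3(BJ)/def2-SVP moves the barrier, counted from the separated molecules, by 0.1 kcal/mol: the two values count as about the same.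

What does a surrounding continuum do? Going from the gas phase to a conductor-like polarizable continuum model of acetonitrile at B3LYP-D3(BJ)/def2-SVP, in electronic energy, raises the barrier, counted from the separated molecules, by 2.7 kcal/mol, and going from the gas phase to the SMD (solvation model based on density) continuum model of acetonitrile at B3LYP-D3(BJ)/def2-SVP, in electronic energy, raises the barrier, counted from the separated molecules, by 2.4 kcal/mol. For the other solvent, going from the gas phase to a conductor-like polarizable continuum model of toluene at B3LYP-D3(BJ)/def2-SVP, in electronic energy, raises the barrier, counted from the separated molecules, by 1.5 kcal/mol, and going from the gas phase to the SMD (solvation model based on density) continuum model of toluene at B3LYP-D3(BJ)/def2-SVP, in electronic energy, raises the barrier, counted from the separated molecules, by 1.3 kcal/mol.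

Where does the step lead? The path ends with a -91.9 kcal/mol reaction energy between the minima at the two ends of the path, in electronic energy at ωB97M-V/def2-TZVP//B3LYP-D3(BJ)/def2-SVP in the gas phase. The path also shows a -88.3 kcal/mol reaction energy between the minima at the two ends of the path, in electronic energy at B3LYP-D3(BJ)/def2-SVP in the gas phase. The separated molecules show a -95.7 kcal/mol reaction energy between the separate, relaxed molecules of the two sides, in electronic energy at ωB97M-V/def2-TZVP//B3LYP-D3(BJ)/def2-SVP in the gas phase. On the reaction energy, the blind forecast of -78.0 kcal/mol for the reaction energy in electronic energy between the separate, relaxed molecules of the two sides at ωB97M-V/def2-TZVP//B3LYP-D3(BJ)/def2-SVP in the gas phase proved 17.7 kcal/mol too high.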